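Bonds to make and break, read off `C[N:9]([C:5]#N)[CH:7]=[O:6]>>C/[N:9]=[CH:7]/[O:6][C:5]#N`: C5-O6 forms, N9-C5 breaks. The bonds that change in this step: a carbon-oxygen bond forms, a carbon-nitrogen bond breaks, a carbon-nitrogen single bond becomes a double bond and a carbon-oxygen double bond becomes a single bond; the members of its class, steps that start from one molecule, drawn from two public data sets and recomputed here, share this pattern. Of a structure only the changing bonds, and which of them have an atom in common, decide on membership; 10 non-hydrogen atoms is the largest member's size.

The reactant `C[N:9]([C:5]#N)[CH:7]=[O:6]` is a formamide, and its nitrogen N9 carries three groups: a methyl group, the formyl carbon C7 and the cyano carbon C5. C7 bears one hydrogen and has its double bond to O6. O6 is a terminal atom, bound to C7 alone. C5 is joined to N9 by a single bond and to the unlabelled terminal nitrogen by a triple bond. Both structures are neutral as drawn and hold the same atoms, so the step is an isomerisation, one molecule in and one molecule out. The cyano group changes its point of attachment, from N9 to O6. N9-C7 rises to a double bond, and C7-O6 drops to a single bond. New in the product `C/[N:9]=[CH:7]/[O:6][C:5]#N`: O6 links C7 to the cyano carbon C5, N9 bears the methyl group and the double bond to C7, and C7 bears its hydrogen, that double bond and O6. At the saddle point N9, C5, O6 and C7 are the reacting atoms, and they form a ring of four atoms.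

On geometries from B3LYP-D3(BJ)/def2-SVP throughout: electronic energies in the gas phase, with barriers from the minimum at the reactant end of the path. At M06-2X/def2-TZVP this step's barrier is 56.7 kcal/mol, at ωB97M-V/def2-TZVP 55.4 kcal/mol: a move by -1.3 kcal/mol. In its class, 122 steps computed alike, the same change comes to -2.3 kcal/mol in the median and to between -3.6 kcal/mol and -1.6 kcal/mol in eight of ten: this step lies over the upper end of that span. For a next step of this class computed alike: add the class's median to the barrier at M06-2X/def2-TZVP and allow for 1.3 kcal/mol: in eight of ten or more of these steps the sum lay that near the barrier at ωB97M-V/def2-TZVP. If nothing is added, this step's barrier at M06-2X/def2-TZVP is 1.3 kcal/mol off the one at ωB97M-V/def2-TZVP; adding the median gives 54.4 kcal/mol and leaves 1.0 kcal/mol: within the allowance; the allowance is the longer of the span's two sides from the median, so a step beyond the end nearer the median can still lie within the allowance. This step is itself among the 122 steps counted.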